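`CC[C@@H]1[C@@H]([N+](=O)[O-])[C@@H:3]2[CH:5]=[CH:8][C@H:1]1[C:6](=O)[O:9]2`

Two bonds have to break, C1-C6 and C3-O9, in the reaction `CC[C@@H]1[C@@H]([N+](=O)[O-])[C@@H:3]2[CH:5]=[CH:8][C@H:1]1[C:6](=O)[O:9]2>>O=[C:6]=[O:9].CC[C@@H]1[C@@H]([N+](=O)[O-])[CH:3]=[CH:5][CH:8]=[CH:1]1`. The step drawn here, read from left to right, is a retro-Diels-Alder loss of carbon dioxide from the bicyclic adduct of a 2-pyrone and an alkene. The left side is a single molecule, a bicyclic lactone. Its two bridgehead carbons are C1 and C3, each carrying one hydrogen, and three bridges of two atoms each join them. One bridge is the double bond between C5 and C8, with C8 on C1 and C5 on C3. The second is the lactone bridge: C6 is the carbonyl carbon and sits on C1, while the ring oxygen O9 sits on C3. The third bridge is a pair of saturated carbons, the one on C1 bearing an ethyl group and the one on C3 bearing a nitro group. The right side has two molecules. One is carbon dioxide, made up of C6, O9 and the carbonyl oxygen, and in it O9-C6 rises to a double bond. The other is a cyclohexadiene, a six-membered carbon ring with an ethyl group and a nitro group on neighbouring saturated ring carbons. In that diene, C1-C8 rises to a double bond, C5-C3 rises to a double bond, and C8-C5 drops to a single bond. The energies are electronic, in the gas phase; one set of geometries, optimised at B3LYP-D3(BJ)/def2-SVP, serves both levels; by reaction energy is meant the difference between the separate, relaxed molecules of the two sides. This step's reaction energy is -4.7 kcal/mol at B3LYP-D3(BJ)/def2-SVP and -11.5 kcal/mol at B3LYP-D3(BJ)/def2-TZVP, a shift of -6.8 kcal/mol. In this class, with 384 steps counted, the median shift is -6.7 kcal/mol, with eight of ten between -7.5 kcal/mol and -6.2 kcal/mol; among those counted, this step lies inside that span. Given a further step of the class, the reaction energy at B3LYP-D3(BJ)/def2-TZVP is estimated as the one at B3LYP-D3(BJ)/def2-SVP less 6.7 kcal/mol; 0.8 kcal/mol is the margin (how far that span reaches from its median); the margin is on the shift between the two levels alone, not on how accurate either level is. This step by the rule: -4.7 kcal/mol less 6.7 kcal/mol comes to -11.4 kcal/mol, against -11.5 kcal/mol at B3LYP-D3(BJ)/def2-TZVP, a gap of 0.1 kcal/mol, inside the margin. With the geometries unchanged, a better level, ωB97M-V/def2-TZVP, gives this step a reaction energy of -2.9 kcal/mol.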